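`CCOC(=O)C[S:5]C.C/C=C/[CH2:8][Br:1]`

S5 carries a methyl group and a methylene that bears the ethyl ester group. C8 is a methylene joined to Br1 and to one end of the carbon-carbon double bond, and the other end of that double bond holds a methyl group. The step as drawn: `CCOC(=O)C[S:5]C.C/C=C/[CH2:8][Br:1]>>C/C=C/[CH2:8][S@+:5](C)CC(=O)OCC.[Br-:1]`. On the left both partners are neutral; on the right S5 carries a formal plus charge with three carbons on it, and Br1 stands alone as the bromide anion. S5-C8 forms and C8-Br1 breaks, and these are the only two bonds that change. The step drawn here, read from left to right, is a bimolecular alkylation of a sulfide by an alkyl halide to a sulfonium salt.

From the structures one would expect the sulfur lone pair to attack C8 from the back side while the bromide leaves. The forecaster reasoned that such a displacement would run in a single stage. The forecaster argued that one motion of the central carbon would couple the forming and the breaking bond, so it expected neither to precede the other. The forecaster reasoned that neutral partners giving an ion pair would make the step endothermic in electronic energy, so it concluded that the transition state would be late. The forecaster thought that the double bond next to C8 and bromide as a good leaving group would ease the barrier, while the ester group should slightly dull the sulfur.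

Convention for everything below: energies are given in electronic energy at B3LYP-D3(BJ)/ma-def2-SVP (with p functions on hydrogen) in a conductor-like polarizable continuum model of acetonitrile, unless something else is named, and a barrier is counted from the complex of the two partners; the geometries were optimised in that medium too. The bond orders are of Wiberg's kind, in the IAO basis.

Now the path itself. Where does the transition state lie? The transition state comes at 51% of the stretch of the path in which the bonds change. S5-C8 and C8-Br1 are the two bonds to watch, and 51% into the stretch of the path in which the bonds change, the electronic energy at B3LYP-D3(BJ)/ma-def2-SVP (with p functions on hydrogen) in a conductor-like polarizable continuum model of acetonitrile stands at 8.7 kcal/mol above the complex of the two partners; S5-C8 is 2.66 Å long (bond order 0.27), C8-Br1 is 2.76 Å long (0.28). C8-Br1 is further along than S5-C8 at the transition state. On its position, the blind forecast that the transition state would be late does not hold: judged by how far the bond changes have come at the transition state, 49% on average (under 40% early, over 60% late), the transition state is central; the per cent of the stretch says where it lies on the way, which is another measure.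

Do S5-C8 and C8-Br1 change together or one after the other? The blind forecast that the two bonds would change together along the path does not hold: along the path S5-C8 lags behind C8-Br1. C8-Br1 reaches half of its change at 35% of the stretch of the path in which the bonds change, and S5-C8 reaches half of its change at 69% of that stretch. The blind forecast that the path would run in one stage does not hold: the path runs in two stages through a single transition state, with no minimum between them.

How high is the barrier? The calculation gives a barrier in electronic energy above the complex of the two partners at ωB97M-V/def2-TZVP//B3LYP-D3(BJ)/ma-def2-SVP (with p functions on hydrogen) in a conductor-like polarizable continuum model of acetonitrile that comes to 16.8 kcal/mol. Beside that stands a barrier in electronic energy above the complex of the two partners at B3LYP-D3(BJ)/ma-def2-SVP (with p functions on hydrogen) in a conductor-like polarizable continuum model of acetonitrile that comes to 8.7 kcal/mol. The blind forecast of 17.0 kcal/mol for the barrier in electronic energy above the complex of the two partners at B3LYP-D3(BJ)/ma-def2-SVP (with p functions on hydrogen) in a conductor-like polarizable continuum model of acetonitrile lies 8.3 kcal/mol over the calculated value.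

Staying with S5-C8 and C8-Br1, 99% into the stretch of the path in which the bonds change, the electronic energy at B3LYP-D3(BJ)/ma-def2-SVP (with p functions on hydrogen) in a conductor-like polarizable continuum model of acetonitrile stands at 0.5 kcal/mol above the complex of the two partners; S5-C8 is 1.99 Å long (bond order 0.82), C8-Br1 is 3.30 Å long (0.03). At 99% of that stretch the path is not yet at its end: the energy there lies 8.2 kcal/mol above the minimum at the product end of the path. The calculation finds a -7.7 kcal/mol reaction energy in electronic energy between the minima at the two ends of the path at B3LYP-D3(BJ)/ma-def2-SVP (with p functions on hydrogen) in a conductor-like polarizable continuum model of acetonitrile. At this level and between these minima, the blind forecast that the step would be endothermic does not hold.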